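For the step `C/[N:3]=[CH:1]/[CH:9]=[C:6](/C(F)(F)F)[O:2][SiH:5](C)C>>C[N:3](/[CH:1]=[CH:9]\[C:6](C(F)(F)F)=[O:2])[SiH:5](C)C`, which bonds change, what stands at the reacting atoms on each side, and what does the calculation give for the step? The bond N3-Si5 has to be made and the bond O2-Si5 has to be broken. The step drawn here, read from left to right, is a 1,5-shift of a silyl group from oxygen to nitrogen. The reactant is an open chain with no ring. Its nitrogen N3 carries a methyl group and is double-bonded to C1; C1, with one hydrogen, is singly bonded to C9, which also has one hydrogen, and C9 is double-bonded to C6. C6 bears a trifluoromethyl group and O2, and O2 is singly bonded to Si5. Si5 carries one hydrogen and two methyl groups. The product is also an open chain, a trifluoromethyl ketone. In it, N3 has three single bonds, to its methyl group, to C1 and to Si5. O2 is a carbonyl oxygen with C6 as its only partner. In the drawing, C1-C9 rises to a double bond, C6-O2 rises to a double bond, N3-C1 drops to a single bond and C9-C6 drops to a single bond. The energies are electronic, in the gas phase; both levels are run on one set of geometries, from B3LYP-D3(BJ)/def2-SVP; reaction energies are differences between the reactant and the product, each at its lowest located minimum. This step's reaction energy is -0.3 kcal/mol at B3LYP-D3(BJ)/def2-SVP and 1.0 kcal/mol at B3LYP-D3(BJ)/def2-TZVP: a shift of +1.3 kcal/mol; the two levels give the reaction energy opposite signs. Over 38 counted steps of this class, the shift has its median at +1.5 kcal/mol; +1.1 kcal/mol to +2.2 kcal/mol holds eight of ten; this step is among those counted and lies inside that span. Given a further step of the class, its reaction energy at B3LYP-D3(BJ)/def2-SVP plus 1.5 kcal/mol stands for the one at B3LYP-D3(BJ)/def2-TZVP, with a margin of 0.7 kcal/mol (how far that span reaches from its median); what the margin covers is the shift's spread among the counted steps, not the error of either level. For this step the rule yields -0.3 kcal/mol plus 1.5 kcal/mol, that is 1.2 kcal/mol; the value computed at B3LYP-D3(BJ)/def2-TZVP is 1.0 kcal/mol; the difference, 0.2 kcal/mol, is inside the margin; without the median shift the two values lie 1.3 kcal/mol apart.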